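On the board we have `Fc1ccc([C:8]2=[CH:2][C@@H:9]([B:5]3OCCO3)[CH:6]=[CH:7]2)cc1>>Fc1ccc([C:8]2=[CH:7][C@H:6]([B:5]3OCCO3)[CH:9]=[CH:2]2)cc1`, and the bonds to make and break are B5-C6, which forms, and B5-C9, which breaks. The ring has five carbons: C8, C2, C9, C6 and C7. In the reactant B5 is bonded to C9, a ring carbon that also carries a hydrogen, and its neighbour C6 is one end of the C6-C7 double bond. C8 carries the fluorophenyl group on both sides of the arrow. The drawing asks for more than the boron to change its carbon: C9-C2 rises to a double bond, C7-C8 rises to a double bond, C6-C7 drops to a single bond and C8-C2 drops to a single bond.

As drawn, from left to right, this step is a [1,5]-sigmatropic shift of a boryl group around a cyclopentadiene ring. The two sides of this step are mirror images of one molecule, which a drawing without stereo marks does not show: the step is degenerate.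

We work from the saddle point and the minima on both sides as optimised at B3LYP-D3(BJ)/def2-SVP. How high is the barrier? What do the other two levels give for this same saddle point? And how far do their numbers lie from the one at the geometry's own level?

For the numbers on the board, here the level is B3LYP-D3(BJ)/def2-SVP in the gas phase, energies are told in electronic energy and a barrier is measured from the reactant at its lowest located minimum, save where something else is named. Our starting entry is a barrier of 13.5 kcal/mol at B3LYP-D3(BJ)/def2-SVP in the gas phase, in electronic energy, above the reactant at its lowest located minimum. Each of the other two levels is a single point on those structures. The next entry on the board is a barrier of 10.2 kcal/mol at PBE0-D3(BJ)/def2-SVP//B3LYP-D3(BJ)/def2-SVP in the gas phase, in electronic energy, above the reactant at its lowest located minimum. Beneath it we write a barrier of 12.9 kcal/mol at ωB97X-D/def2-SVP//B3LYP-D3(BJ)/def2-SVP in the gas phase, in electronic energy, above the reactant at its lowest located minimum.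

Now the two ends of the step. Here we start with a reaction energy of 0.0 kcal/mol at B3LYP-D3(BJ)/def2-SVP in the gas phase, in electronic energy, between the reactant and the product, each at its lowest located minimum. The next line carries a reaction energy of 0.0 kcal/mol at PBE0-D3(BJ)/def2-SVP//B3LYP-D3(BJ)/def2-SVP in the gas phase, in electronic energy, between the reactant and the product, each at its lowest located minimum. Beneath it stands a reaction energy of 0.0 kcal/mol at ωB97X-D/def2-SVP//B3LYP-D3(BJ)/def2-SVP in the gas phase, in electronic energy, between the reactant and the product, each at its lowest located minimum.

How far do the barriers lie from the one at the geometry's own level? In electronic energy in the gas phase, the change from B3LYP-D3(BJ)/def2-SVP to PBE0-D3(BJ)/def2-SVP//B3LYP-D3(BJ)/def2-SVP lowers the barrier, counted from the reactant at its lowest located minimum, by 3.3 kcal/mol. We close the board with the other single point: in electronic energy in the gas phase, the change from B3LYP-D3(BJ)/def2-SVP to ωB97X-D/def2-SVP//B3LYP-D3(BJ)/def2-SVP moves the barrier, counted from the reactant at its lowest located minimum, by 0.6 kcal/mol: the two values count as about the same.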